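The fluoro member: `O=[C:3]=[CH:1]F.CC(C)(C)OC[CH:4]=[O:8]>>CC(C)(C)OC[C@H:4]1[C@H:1](F)[C:3](=O)[O:8]1`. The methyl member: `C[CH:1]=[C:3]=O.CC(C)(C)OC[CH:4]=[O:8]>>CC(C)(C)OC[C@@H:4]1[C@@H:1](C)[C:3](=O)[O:8]1`. The two reactions shown share their class: either one, taken from left to right as drawn, is a [2+2] cycloaddition of a ketene with a carbonyl compound to a beta-lactone.

One swap separates the two: the fluorine on C1 in the fluoro member is a methyl group in the methyl member. Left-hand side, both members: a ketene and the same aldehyde, as two separate molecules. In the ketene, C1 carries one hydrogen and the changed group and is double-bonded to C3, and C3 also bears a double-bonded oxygen. In the aldehyde, C4 is the carbonyl carbon and O8 its oxygen, and a methylene group links C4 to the oxygen of a tert-butyl ether. Right-hand side, both members: one molecule, built on a four-membered ring of C1, C3, O8 and C4. Two bonds are new there, C1-C4 and C3-O8. C1-C3 drops to a single bond, and C4-O8 drops to a single bond; both remain as ring bonds, so no link between two atoms is gone altogether. On the left the changed group sits directly on C1, an atom whose bonds change. On the right it sits on that same atom, now a ring carbon bonded to C3 and C4.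

Two reaction energies within 1.0 kcal/mol of each other are too close to call; otherwise the more negative one is named as the lower; the same structures, those optimised at B3LYP-D3(BJ)/def2-SVP, are used at both levels; the reaction energies compared are electronic ones, for the gas phase; both reaction energies are defined alike: the difference between the separate, relaxed molecules of the two sides, with the left-hand side subtracted.

The reaction energies at M06-2X/def2-TZVP are -46.5 kcal/mol (the fluoro member) and -34.8 kcal/mol (the methyl member), so that the fluoro member lies 11.7 kcal/mol lower.

At ωB97M-V/def2-TZVP, -48.0 kcal/mol is computed as the reaction energy of the fluoro member, -36.7 kcal/mol as that of the methyl member; the two differ by 11.3 kcal/mol, with the fluoro member the lower.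

Run the methyl member's reaction forwards and the fluoro member's backwards, on paper: the energy of that exchange is the methyl member's reaction energy less the fluoro member's.

The step from M06-2X/def2-TZVP to ωB97M-V/def2-TZVP changes the reaction energy of the fluoro member by -1.5 kcal/mol and that of the methyl member by -1.9 kcal/mol: the difference goes from +11.7 kcal/mol to +11.3 kcal/mol, a change of 0.4 kcal/mol.

The count for this class covers 461 pairs built from 357 reactions: by size, reaction energies shift by 1.6 kcal/mol in the median and differences change by 0.3 kcal/mol; eight in ten differences change by no more than 0.5 kcal/mol; of 388 pairs with a lower member at M06-2X/def2-TZVP, that member is still the lower at ωB97M-V/def2-TZVP in 384, the other one in none, and the call is too close in 4; this pair is one of the pairs counted for the class.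

Looking ahead to the next pair of this class, the difference at M06-2X/def2-TZVP serves as the estimate at ωB97M-V/def2-TZVP, to within 0.5 kcal/mol eight times out of ten; the lower member stays the lower in 384 of 388 pairs that can be ranked; one reaction energy alone shifts by 1.6 kcal/mol in the median, at least double the 0.3 kcal/mol of a difference; whether either level is right in itself, these counts do not say.

Carried over unchanged, this pair's difference would be off by 0.4 kcal/mol, within the 0.5 kcal/mol allowed; at M06-2X/def2-TZVP as at ωB97M-V/def2-TZVP, the lower reaction energy belongs to the fluoro member.

How often such an estimate holds was counted on some computed cases of the class; for further cases it may hold less often.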